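Picture what the forecaster had on the desk. It had the two drawn structures, the list of bonds that change, and the question. It had no geometry, no energy and no frequency. You are in the same position for the next few minutes, so look at the drawing with me.

The reactant is `CC(C)[C@@H:4]1[CH:7]=[CH:1][CH:9]=[CH:8]1`, a five-membered carbon ring that carries an isopropyl group on C4. C4 also carries H4 and is the one saturated ring corner. The product is `CC(C)[C:4]1=[CH:7][CH:1]=[CH:9][CH2:8]1`. What has to happen? H4-C4 breaks and H4-C8 forms. C8 is a ring neighbour of C4, so the hydrogen moves to the adjacent ring atom. In the drawing C4-C7 rises to a double bond, C7-C1 drops to a single bond, C1-C9 rises to a double bond, and C9-C8 drops to a single bond. C8 becomes the saturated corner, and the isopropyl group now stands on a doubly bonded carbon.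

How did the forecast run from there? The forecaster pictured the hydrogen bridging the two carbons while six electrons shift around a cycle. It reasoned that the small ring keeps the two ends close, so the shift should be easy next to an open chain. The forecaster argued that an alkyl group prefers a doubly bonded carbon, so the step should run somewhat downhill. It thought that the isopropyl group would also weaken the breaking bond a little. Both effects were expected to take something off the barrier of the unsubstituted ring. On geometry, the forecaster reasoned that the two ends differ only by the substituent, so the hydrogen should sit close to midway. Because the step was expected to release energy, the breaking bond should be the less stretched of the two, and the forming bond should still be somewhat longer. The transition state as a whole was expected to be central.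

Now the calculation, beginning with geometry. At the start of the path you have H4-C4 measuring 1.11 Å at the reactant end of the path. The optimised saddle point shows H4-C4 measuring 1.31 Å at the transition state. The forecast of 1.39 Å for H4-C4 was 0.08 Å too long, which counts as a hit. And the other contact of the hydrogen? There the structure has H4-C8 measuring 1.32 Å. For this bond, the forecast of 1.46 Å for H4-C8 was 0.14 Å too long, which counts as a hit.

Is this stationary point the one you want? It carries a single imaginary frequency of 1184i cm-1, and of the stretching of the two forming and breaking bonds in the imaginary mode, H4-C8 makes up 51%.

How far have the bonds come? One convention before that: charges are IAO charges and bond orders are Wiberg bond orders in the IAO basis, at B3LYP-D3(BJ)/def2-SVP. The hydrogen keeps an H4-C4 bond order of 0.44 at the transition state and has an H4-C8 bond order of 0.44. Counted as progress, H4-C4 has made 52% of its change in bond order, and H4-C8 has made 47% of its change in bond order. Around the ring the analysis finds a C4-C7 bond order of 1.34, a C7-C1 bond order of 1.46 and a C1-C9 bond order of 1.45. On the position of the saddle point along the path, the blind forecast that the transition state would be central holds: the transition state is central.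

What about the hydrogen itself? Its charge is 0.15 e on H4 at the reactant end of the path and 0.24 e on H4 at the transition state.

That leaves the energies, and you need to know how they are counted: barriers are counted from the reactant at its lowest located minimum; unless something else is named they are given in electronic energy, in the gas phase, at ωB97M-V/def2-TZVP//B3LYP-D3(BJ)/def2-SVP. Across the whole step the result is a reaction energy of -2.6 kcal/mol in electronic energy between the separate, relaxed molecules of the two sides at ωB97M-V/def2-TZVP//B3LYP-D3(BJ)/def2-SVP in the gas phase. How high is the climb? The saddle point stands at a barrier in electronic energy above the reactant at its lowest located minimum at ωB97M-V/def2-TZVP//B3LYP-D3(BJ)/def2-SVP in the gas phase that comes to 24.6 kcal/mol. The blind forecast of 24.0 kcal/mol for the barrier in electronic energy above the reactant at its lowest located minimum at ωB97M-V/def2-TZVP//B3LYP-D3(BJ)/def2-SVP in the gas phase was 0.6 kcal/mol too low, which counts as a hit.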